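In `[O:1]=[CH:6][OH:8].N=[C:9](N)[NH2:4]>>[H]/N=[C:9](/N)[O:1][CH:6]([OH:8])[NH2:4]`, how do the bonds N4-C6, C9-O1 and C9-N4 change, and how high is the barrier of the step? The class of this step gathers steps that start from two molecules, drawn from a public data set and recomputed at one level, in each of which, as here, a carbon-nitrogen bond forms, a carbon-oxygen bond forms, a carbon-nitrogen bond breaks and a carbon-oxygen double bond becomes a single bond. For the class it counts which bonds change and which of them share an atom, nothing else in the molecules; no member has more than 10 non-hydrogen atoms.

N4-C6 and C9-O1 are the two bonds to make, and C9-N4 is the one to break. One reactant is formic acid, whose carbon C6 carries a hydrogen, the doubly bonded oxygen O1 and the hydroxyl oxygen O8. The other reactant is guanidine, whose central carbon C9 is bonded to three nitrogens: an imine nitrogen, the nitrogen of one amino group, and N4, the nitrogen of another amino group, with its two hydrogens. The reacting atoms are therefore the carbonyl carbon and carbonyl oxygen of the acid, and the central carbon and one amino nitrogen of guanidine. N4 parts from C9 and bonds to C6, and O1 bonds to C9 in the same step. C6-O1 drops to a single bond. At the saddle point the four atoms N4, C6, O1 and C9 form a ring, and O8 lies outside it. In the one product molecule, O1 bridges C6 and C9. C6 now bears the amino group of N4, the hydroxyl oxygen O8, O1 and its hydrogen on four single bonds, and C9 bears O1 in place of N4.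

The two barriers are taken from the separated molecules; one level serves throughout, B3LYP-D3(BJ)/def2-SVP, for geometries and harmonic frequencies too; free energies are for ideal gases at 1 atm each, 298.15 K; in this class two molecules meet at the saddle point. Zero-point energy, thermal enthalpy and entropy all change on the way up; the first two changes, and minus the temperature times the third, make the electronic barrier a free energy of activation. In free energy the barrier of this step reads 60.7 kcal/mol, in electronic energy 47.6 kcal/mol: they differ by the correction, +13.1 kcal/mol. +13.1 kcal/mol is the entropy term by itself: where two molecules moved and turned freely, one unit does so at the saddle point, and the rest has become vibration. 120 steps counted for the class: a median correction of +14.0 kcal/mol, four in five between +11.8 kcal/mol and +15.4 kcal/mol; this step's correction lies inside that range. The rule to carry over: electronic barrier plus 14.0 kcal/mol gives the barrier in free energy, within 2.2 kcal/mol for at least four in five counted steps. Here: 47.6 kcal/mol plus 14.0 kcal/mol makes 61.6 kcal/mol, against 60.7 kcal/mol computed: 0.9 kcal/mol apart, inside the margin.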